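`CCC(C)(C)[C:9]#[CH:2].C[B:3](C)[Cl:5]`

Notes for later, reading the drawing before anything else. The alkyne has two different ends. C9 is the internal carbon and carries a quaternary carbon bearing two methyl groups and an ethyl group. C2 is the terminal carbon and carries only its hydrogen. The other partner has a three-coordinate boron, B3, bearing two methyl groups and Cl5. The reaction as drawn:

`CCC(C)(C)[C:9]#[CH:2].C[B:3](C)[Cl:5]>>CCC(C)(C)/[C:9](=[CH:2]/[Cl:5])[B:3](C)C`

The step drawn here, read from left to right, is a haloboration of an alkyne, boron and the halogen adding to one side over four centres.

Comparing the two sides: C9-B3 forms, C2-Cl5 forms, and B3-Cl5 breaks. So two bonds form and one breaks. C9 and C2 are joined by a triple bond on the left and by a double bond on the right. Cl5 starts on B3 and stands on C2 in the drawn product. B3 keeps its two methyl groups and has C9 in place of Cl5. C9 keeps the quaternary carbon, and C2 keeps its hydrogen. The four atoms to watch are therefore C9, C2, B3 and Cl5.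

Two conventions for these notes, to keep straight when I come back to them. What follows is electronic energy at B3LYP-D3(BJ)/def2-SVP in the gas phase, with each barrier counted from the complex of the two partners, wherever nothing else is named. Bond orders are Wiberg bond orders in the IAO basis. The path runs in one stage.

Where does the transition state lie? The transition state lies at 46% of the stretch of the path in which the bonds change. The bonds to look at there are C9-B3, C2-Cl5 and B3-Cl5: once 46% of the stretch of the path in which the bonds change lies behind, the electronic energy at B3LYP-D3(BJ)/def2-SVP in the gas phase has come to 22.9 kcal/mol above the complex of the two partners; C9-B3 measures 1.76 Å (bond order 0.58), C2-Cl5 measures 2.43 Å (0.24), B3-Cl5 measures 2.02 Å (0.73).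

How high is the climb to that saddle point? The calculation gives a barrier of 22.9 kcal/mol in electronic energy above the complex of the two partners at B3LYP-D3(BJ)/def2-SVP in the gas phase. Right beside it stands a barrier of 24.3 kcal/mol in electronic energy above the complex of the two partners at ωB97M-V/def2-TZVP//B3LYP-D3(BJ)/def2-SVP in the gas phase.

Which of the two new bonds has come further at the transition state? At the transition state, C9-B3 is further along than C2-Cl5.

And how far along are the three bonds taken as a group? At the transition state the three forming and breaking bonds stand, on average, at 42% of their change in bond order; under 40% counts as early and over 60% as late, so it is central; the per cent of the stretch measures something else, the place on the way.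

On the other side of the saddle point, the bonds to look at are again C9-B3, C2-Cl5 and B3-Cl5, with Cl5 between B3 and C2. Once 76% of the stretch of the path in which the bonds change lies behind, the electronic energy at B3LYP-D3(BJ)/def2-SVP in the gas phase has come to 7.3 kcal/mol above the complex of the two partners; C9-B3 measures 1.59 Å (bond order 0.90), C2-Cl5 measures 1.91 Å (0.88), B3-Cl5 measures 2.33 Å (0.32).

The point at 76% of that stretch is not the path's end: its energy stands 12.4 kcal/mol above the minimum at the product end of the path. The step has a -5.1 kcal/mol reaction energy in electronic energy between the minima at the two ends of the path at B3LYP-D3(BJ)/def2-SVP in the gas phase.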